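In `COC(OC)[C:3]1=[CH:8]CCC1` the dimethoxymethyl group stands on C3, a carbon of the five-membered ring. Its carbon carries two methoxy groups and one hydrogen. C3 itself has no hydrogen, while its double-bond neighbour C8 carries one, and a ring methylene group is attached to each of them. The other molecule, `[CH:9]#[N+:2][NH-:4]`, is a chain of three heavy atoms: C9 at one end with its hydrogen, N2 in the middle with a formal positive charge, and N4 at the other end with a hydrogen and a formal negative charge. The two ends of this chain can add across the ring double bond in two ways. On the dimethoxymethyl-bearing carbon at carbon path, drawn as `[CH:9]#[N+:2][NH-:4].COC(OC)[C:3]1=[CH:8]CCC1>>COC(OC)[C@:3]12CCC[C@H:8]1[NH:4][N:2]=[CH:9]2`, C9-C3 and N4-C8 form. On the dimethoxymethyl-bearing carbon at nitrogen path, drawn as `[CH:9]#[N+:2][NH-:4].COC(OC)[C:3]1=[CH:8]CCC1>>COC(OC)[C@@:3]12CCC[C@@H:8]1[CH:9]=[N:2][NH:4]2`, C9-C8 and N4-C3 form. Each way, C3-C8 drops to a single bond and C9-N2 drops from a triple to a double bond. Each product has a new five-membered ring fused to the old one, and in each product C3 keeps the dimethoxymethyl group and N4 keeps its hydrogen. The two products differ in the atom that C3 has gained: C9 or N4.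

This leaves three open questions. How long are the new bonds at each transition state? What barrier does each path have? What differs between the two saddle points?

On both paths the reacting atoms form a ring of five atoms at the transition state. For what follows, charges are IAO charges and bond orders are Wiberg bond orders in the IAO basis, at B3LYP-D3(BJ)/def2-SVP. In the calculation, the transition state is early in both paths. The saddle point with C9 facing C3 shows lengths of 2.31 Å for C9-C3 and 2.42 Å for N4-C8 at the transition state of the dimethoxymethyl-bearing carbon at carbon path. For this pair of bonds, C9-C3 and N4-C8 are about equally far along at the transition state of the dimethoxymethyl-bearing carbon at carbon path. The saddle point with C9 facing C8 shows lengths of 2.30 Å for C9-C8 and 2.45 Å for N4-C3 at the transition state of the dimethoxymethyl-bearing carbon at nitrogen path.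

The energies come next, and the level is ωB97M-V/def2-TZVP//B3LYP-D3(BJ)/def2-SVP in the gas phase, the energies are given in electronic energy and a barrier is counted from the separated molecules, unless something else is named. For the two saddle points, going from the dimethoxymethyl-bearing carbon at nitrogen path to the dimethoxymethyl-bearing carbon at carbon path raises the barrier in electronic energy above the separated molecules at ωB97M-V/def2-TZVP//B3LYP-D3(BJ)/def2-SVP in the gas phase by 1.5 kcal/mol, from 6.8 kcal/mol to 8.3 kcal/mol. Of the two, the dimethoxymethyl-bearing carbon at nitrogen path is favoured over the dimethoxymethyl-bearing carbon at carbon path, of the paths computed.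

What about the atoms at the ends of the three-atom chain? Here the two paths are about the same in the charge on C9 and the charge on N4, all at the transition state. The ring carbons are the atoms to compare next. The optimised structures have a charge of -0.04 e on C3 at the transition state of the dimethoxymethyl-bearing carbon at carbon path and a charge of -0.12 e on C8. Their counterparts are a charge of -0.01 e on C3 at the transition state of the dimethoxymethyl-bearing carbon at nitrogen path and a charge of -0.15 e on C8.

How do the two products compare? Between the two fused rings, the reaction energy in electronic energy between the separate, relaxed molecules of the two sides at ωB97M-V/def2-TZVP//B3LYP-D3(BJ)/def2-SVP in the gas phase on the dimethoxymethyl-bearing carbon at carbon path, -68.1 kcal/mol, is higher than that on the dimethoxymethyl-bearing carbon at nitrogen path, -70.3 kcal/mol. The geometry optimisation has barriers of its own, and the barrier in electronic energy above the separated molecules at B3LYP-D3(BJ)/def2-SVP in the gas phase on the dimethoxymethyl-bearing carbon at carbon path, 4.4 kcal/mol, is higher than that on the dimethoxymethyl-bearing carbon at nitrogen path, 3.0 kcal/mol.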